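`Fc1ccccc1[C:4]#[N+:5][S-:1].C[Se][CH:2]=[CH2:3]>>C[Se][C@@H:2]1[S:1][N:5]=[C:4](c2ccccc2F)[CH2:3]1`

`COC(=O)C[C:4]#[N+:5][S-:1].C[Se][CH:2]=[CH2:3]>>COC(=O)C[C:4]1=[N:5][S:1][C@H:2]([Se]C)[CH2:3]1`

As drawn, from left to right, either reaction is a 1,3-dipolar cycloaddition of a nitrile sulfide to an alkene.

The single change between the two structures is the group on C4: a 2-fluorophenyl ring in the 2-fluorophenyl member, a (methoxycarbonyl)methyl group in the (methoxycarbonyl)methyl member. The aryl group is a benzene ring joined to C4 through one ring carbon, with fluorine on the neighbouring ring carbon. Its counterpart is a methylene carbon joined to C4 and bearing a methyl ester. In either member the dipole is a nitrile sulfide, a chain in which C4 is triply bonded to N5, N5 bears the positive formal charge and S1 the negative one. The alkene partner is the same in both: methyl vinyl selenide, whose C2 carries the selenium and whose C3 is the terminal methylene carbon. Two bonds form, C4-C3 and S1-C2, and no bond is drawn as breaking. C3-C2 drops to a single bond, and C4-N5, triple in the dipole, is a double bond in the product. The varied group stands directly on C4, an atom that gains a bond. Each product is a five-membered ring of one sulfur, one nitrogen and three carbons. In that ring S1 remains bonded to N5, C2 carries the methylselanyl group, and C4 carries the varied group.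

The kind of energy and the medium stay the same throughout: electronic energy, in the gas phase; either member's barrier starts from the separated molecules; one set of geometries, from B3LYP-D3(BJ)/def2-SVP, serves both levels; at 1.0 kcal/mol or less a gap counts as too close to call.

The 2-fluorophenyl member comes to a barrier of 10.7 kcal/mol at M06-2X/def2-TZVP, the (methoxycarbonyl)methyl member to one of 8.9 kcal/mol; between the two lies a gap of 1.8 kcal/mol, the (methoxycarbonyl)methyl member being the lower.

At ωB97M-V/def2-TZVP the calculation gives 9.3 kcal/mol for the 2-fluorophenyl member and 7.6 kcal/mol for the (methoxycarbonyl)methyl member: the two lie 1.7 kcal/mol apart, and the (methoxycarbonyl)methyl member has the lower barrier.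

From M06-2X/def2-TZVP to ωB97M-V/def2-TZVP the 2-fluorophenyl member's barrier moves by -1.4 kcal/mol and the (methoxycarbonyl)methyl member's by -1.3 kcal/mol: the gap (the (methoxycarbonyl)methyl member's barrier less the 2-fluorophenyl member's) goes from -1.8 kcal/mol to -1.7 kcal/mol and so moves by 0.1 kcal/mol.

For the 1,039 pairs counted in this class, which 586 reactions make up, barriers move by 1.3 kcal/mol in the median, gaps by 0.3 kcal/mol, each taken without its sign; in eight of ten pairs the gap moves by 0.5 kcal/mol at most; the order that is called at M06-2X/def2-TZVP, in 696 pairs, stands at ωB97M-V/def2-TZVP in 641, is turned round in none and is too close to call in 55; this pair is among those counted.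

If a further pair of this class is in question, carry the gap over from M06-2X/def2-TZVP to ωB97M-V/def2-TZVP unchanged and allow 0.5 kcal/mol, which covers eight cases of ten; a single barrier is another matter: its median move, 1.3 kcal/mol, is at least twice the gap's, 0.3 kcal/mol; these numbers are on the change of level alone, not on how true either level is.

Here the gap moves by 0.1 kcal/mol, which is within the allowance of 0.5 kcal/mol; the (methoxycarbonyl)methyl member has the lower barrier at M06-2X/def2-TZVP and at ωB97M-V/def2-TZVP alike: the order holds.

How often such an estimate holds was counted on some computed cases of the class; for further cases it may hold less often.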